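`C[N:10]1[C:9](=[O:1])[C:7](=[O:4])[C:5](Cl)=[C:8]1c1ccco1>>C/[N:10]=[C:8](\c1ccco1)[C:5](Cl)=[C:7]=[O:4].[C-:9]#[O+:1]`

`C[N:10]1[C:9](=[O:1])[C:7](=O)[C:5](Cl)=[C:8]1c1c(F)c(F)c(F)c(F)c1F>>C/[N:10]=[C:8](\c1c(F)c(F)c(F)c(F)c1F)[C:5](Cl)=[C:7]=O.[C-:9]#[O+:1]`

The pair shown is made of two reactions of a single class: each time, from left to right as drawn, a loss of carbon monoxide from a pyrrole-2,3-dione to an imidoylketene.

Both reactions have one molecule on the left-hand side and two on the right-hand side. The one molecule has a five-membered ring of one nitrogen, which bears a methyl group, and four carbons. Going round the ring, the atoms are N10, C9, C7, C5 and C8; C9 and C7 each carry a carbonyl oxygen, and C5 carries the chlorine. On the right-hand side stand an open-chain imidoylketene and carbon monoxide, the latter made of C9 and O1. Two bonds break, the same in both reactions: N10-C9 and C9-C7. The ring is gone on the right-hand side. N10-C8 rises to a double bond, C7-C5 rises to a double bond, and C5-C8 drops to a single bond, so the imidoylketene has the chain N10, C8, C5, C7. C9-O1, a double bond on the left-hand side, is a triple bond in carbon monoxide.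

The one group that is changed is a furan ring, joined through the ring carbon beside its oxygen, in the 2-furyl member, and a benzene ring with five fluorines in the pentafluorophenyl member. On each side the group is attached to C8, an atom whose bonds change: on the left-hand side a ring atom double bonded to C5, on the right-hand side a chain atom double bonded to N10.

Reaction energies are ranked with their signs, the more negative being the lower, and not ranked at 1.0 kcal/mol or less apart; what is compared throughout is the reaction energy at B3LYP-D3(BJ)/def2-SVP in the gas phase; the four numbers rest on the structures optimised at B3LYP-D3(BJ)/def2-SVP, on which the harmonic frequencies are computed at the same level; right-hand side less left-hand side, taken between the separate, relaxed molecules of the two sides: that is either member's reaction energy; the conditions behind a free energy are an ideal gas at 1 atm for each molecule, and 298.15 K; two product molecules have more free motion than the one reactant had, and only the free energy counts that gain of entropy.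

The 2-furyl member has a reaction energy of 49.1 kcal/mol in electronic energy, the pentafluorophenyl member one of 43.8 kcal/mol; the difference comes to 5.3 kcal/mol, and the lower value belongs to the pentafluorophenyl member.

In free energy the 2-furyl member shows a reaction energy of 33.5 kcal/mol, the pentafluorophenyl member one of 27.1 kcal/mol: a difference of 6.4 kcal/mol, and the pentafluorophenyl member lies lower.

Subtracting the 2-furyl member's reaction energy from the pentafluorophenyl member's gives the energy of a formal exchange: the pentafluorophenyl member's reaction forwards, the 2-furyl member's backwards.

The 2-furyl member's reaction energy shifts by -15.6 kcal/mol between electronic energy and free energy; the pentafluorophenyl member's shifts by -16.7 kcal/mol; the difference between the two changes by 1.1 kcal/mol, from -5.3 kcal/mol to -6.4 kcal/mol.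

From 158 reactions of this class 252 pairs were formed and counted: the median sizes are 16.5 kcal/mol for the shift of a reaction energy and 0.4 kcal/mol for the change of a difference; in eight pairs out of ten the change stays at 0.9 kcal/mol or less; a lower member can be named in electronic energy in 196 pairs: in free energy the same member is lower in 190, the other in none, and the call is too close in 6; the pairs counted for the class include this pair.

For one more pair from the class, the difference in free energy can be put equal to the one in electronic energy, a rule that is off by 0.9 kcal/mol or less eight times out of ten; in 190 of the 196 ranked pairs the lower member stays the same; for a single reaction energy the median shift is 16.5 kcal/mol: at least twice a difference's 0.4 kcal/mol; the 0.9 kcal/mol reflects how the differences scatter, not how accurate the harmonic treatment is.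

In this pair the difference changes by 1.1 kcal/mol, outside the rule's 0.9 kcal/mol; the ranking is the same both times: the pentafluorophenyl member lies lower in electronic energy and in free energy.

How often such an estimate holds was counted on some computed cases of the class; for further cases it may hold less often.

With the geometries unchanged, a better level, ωB97M-V/def2-TZVP, gives electronic reaction energies of +37.1 kcal/mol for the 2-furyl member and +33.5 kcal/mol for the pentafluorophenyl member.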